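`N#Cc1cccc([C@H:6]2[CH:2]=[CH:7][CH2:1][N:4]=[N:8]2)c1`

I start with what is drawn. C6 carries one hydrogen and an aryl ring, and that ring bears a cyano group. C6 is bonded to N8 on one side and to C2 on the other. C1 is a plain methylene end, bonded to N4 and to C7. C2 and C7 share a double bond, and so do N4 and N8. That closes a six-membered ring.

Here is the reaction as drawn: `N#Cc1cccc([C@H:6]2[CH:2]=[CH:7][CH2:1][N:4]=[N:8]2)c1>>N#Cc1cccc(/[CH:6]=[CH:2]\[CH:7]=[CH2:1])c1.[N:4]#[N:8]`.

As drawn, from left to right, this step is a retro-Diels-Alder loss of dinitrogen from a 3,6-dihydropyridazine to a diene.

I read the changes off the two sides. C6-N8 breaks. C1-N4 breaks.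

Now the expectations from the structures alone. The forecaster reasoned that six electrons would move around the ring in one motion. It thought this flow should ease the barrier. The aryl ring on C6 should lower the barrier somewhat. The cyano group should add a little further help. The methylene at C1 should get no special help. For the energy of the whole step, a strongly downhill result was expected. The forecaster argued that a nitrogen-nitrogen double bond would become a triple bond. It also reasoned that two carbon-nitrogen single bonds would be traded for two carbon-carbon pi bonds in a conjugated system.

Now I need the height of the climb. What follows is electronic energy at ωB97M-V/def2-TZVP on geometries from B3LYP-D3(BJ)/def2-SVP in the gas phase wherever nothing else is named, with each barrier counted from the reactant at its lowest located minimum.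

The calculation gives a barrier of 13.3 kcal/mol in electronic energy above the reactant at its lowest located minimum at ωB97M-V/def2-TZVP//B3LYP-D3(BJ)/def2-SVP in the gas phase.

The blind forecast of 34.0 kcal/mol for the barrier in electronic energy above the reactant at its lowest located minimum at ωB97M-V/def2-TZVP//B3LYP-D3(BJ)/def2-SVP in the gas phase came out 20.7 kcal/mol too high.

I keep the same saddle point and change the kind of energy, one step at a time. Zero-point energy comes in with a barrier of 11.5 kcal/mol in electronic energy with zero-point energy above the reactant at its lowest located minimum at ωB97M-V/def2-TZVP//B3LYP-D3(BJ)/def2-SVP in the gas phase. Next I take a barrier of 11.6 kcal/mol in enthalpy above the reactant at its lowest located minimum at ωB97M-V/def2-TZVP//B3LYP-D3(BJ)/def2-SVP in the gas phase. Then I reach a barrier of 11.7 kcal/mol in free energy (harmonic, 1 atm) above the reactant at its lowest located minimum at ωB97M-V/def2-TZVP//B3LYP-D3(BJ)/def2-SVP in the gas phase. The low modes get their own treatment, and I note a barrier of 11.5 kcal/mol in free energy (low modes after Grimme, 1 atm) above the reactant at its lowest located minimum at ωB97M-V/def2-TZVP//B3LYP-D3(BJ)/def2-SVP in the gas phase.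

One more choice remains. A standard state is the fixed concentration at which a dissolved species is counted when its free energy is quoted. With that choice I have a barrier of 11.7 kcal/mol in free energy (harmonic, 1 M) above the reactant at its lowest located minimum at ωB97M-V/def2-TZVP//B3LYP-D3(BJ)/def2-SVP in the gas phase.

Now I turn to the method, on the same geometries. The barrier in electronic energy above the reactant at its lowest located minimum in the gas phase, always with the saddle point and the minima on both sides as optimised at B3LYP-D3(BJ)/def2-SVP, comes to 8.6 kcal/mol at B3LYP-D3(BJ)/def2-SVP, 8.5 kcal/mol at B3LYP/6-31G(d), 11.6 kcal/mol at M06-2X/6-311+G(d,p), 12.6 kcal/mol at PBE0-D3(BJ)/def2-SVP and 13.3 kcal/mol at ωB97M-V/def2-TZVP.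

I set one against the method of the geometry. Set against B3LYP-D3(BJ)/def2-SVP, PBE0-D3(BJ)/def2-SVP//B3LYP-D3(BJ)/def2-SVP raises the barrier, counted from the reactant at its lowest located minimum, by 3.9 kcal/mol, both in electronic energy in the gas phase.

A continuum medium comes last. Going from the gas phase to the SMD (solvation model based on density) continuum model of acetonitrile at B3LYP-D3(BJ)/def2-SVP, in electronic energy, raises the barrier, counted from the reactant at its lowest located minimum, by 2.8 kcal/mol.

Where does the step lead? The path closes with a -36.8 kcal/mol reaction energy in electronic energy between the minima at the two ends of the path at ωB97M-V/def2-TZVP//B3LYP-D3(BJ)/def2-SVP in the gas phase.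

The blind forecast of -42.0 kcal/mol for the reaction energy in electronic energy between the separate, relaxed molecules of the two sides at ωB97M-V/def2-TZVP//B3LYP-D3(BJ)/def2-SVP in the gas phase came out 3.4 kcal/mol too low.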